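`CC(=O)[C:2]#[N+:5][O-:4].Fc1ccc([C:3]#[CH:9])cc1`

An acetyl group sits on C2 and a para-fluorophenyl ring sits on C3 in the reaction as drawn: `CC(=O)[C:2]#[N+:5][O-:4].Fc1ccc([C:3]#[CH:9])cc1>>CC(=O)[c:2]1[n:5][o:4][cH:9][c:3]1-c1ccc(F)cc1`. As drawn, from left to right, this step is a 1,3-dipolar cycloaddition of a nitrile oxide to an alkyne.

What is each molecule? In the nitrile oxide `CC(=O)[C:2]#[N+:5][O-:4]` the reacting chain runs C2, N5, O4. C2 is joined to N5 by a triple bond, N5 bears a formal positive charge, and O4, singly bonded to N5, bears a formal negative charge. The other bond of C2 goes to the carbonyl carbon of the acetyl group. In the alkyne `[CH:9]#[C:3]c1ccc(F)cc1` the triple bond C3-C9 stands at the end of the molecule. C3 is joined to the ring carbon para to the fluorine, and C9 bears one hydrogen.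

Which end of the alkyne meets which end of the nitrile oxide? As drawn, C2-C3 forms, joining the carbon with the acetyl group to the carbon with the aryl ring. O4-C9 forms as well, joining the oxygen to the carbon with the hydrogen. Two bonds form, and each links one molecule to the other.

What becomes of the bonds already present? With the new ring written in alternating bonds, C2-N5 drops to a double bond and C3-C9 drops to a double bond. N5-O4 is drawn single on both sides. The carbon-fluorine bond, the acetyl carbonyl and the benzene ring are drawn the same on both sides.

What is new in the product? `CC(=O)[c:2]1[n:5][o:4][cH:9][c:3]1-c1ccc(F)cc1` is a neutral isoxazole, a ring of five atoms closed by the two new bonds. The acetyl group stands on C2, the aryl ring on the neighbouring C3, and C9 keeps its hydrogen, while N5 and O4 carry no formal charge and no substituent.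

B3LYP-D3(BJ)/def2-SVP for energies, geometries and harmonic frequencies alike, ideal gases at 298.15 K and 1 atm each; in this class two molecules meet at the saddle point, and barriers count from the separated molecules. A Gibbs free energy of activation adds to the electronic barrier the changes in zero-point energy, thermal enthalpy and, times minus the temperature, entropy. In electronic energy 11.1 kcal/mol, in free energy 23.3 kcal/mol: this reaction's correction comes to +12.2 kcal/mol. The entropy term alone comes to +12.1 kcal/mol: at the saddle point two molecules move as one unit, and free motion has turned into vibration. In the 118 reactions counted for this class the median correction is +13.4 kcal/mol, four in five from +11.8 kcal/mol to +15.2 kcal/mol; here it lies inside that range. For a further reaction of the class: its electronic barrier plus 13.4 kcal/mol, margin 1.8 kcal/mol: enough in at least four of five counted reactions. 11.1 kcal/mol plus 13.4 kcal/mol makes 24.5 kcal/mol; computed: 23.3 kcal/mol; the gap, 1.2 kcal/mol, lies inside the margin.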